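Student: In `COC(=O)C[C:5]#[N+:2][S-:4].COC(=O)[C:3]#[C:6]C(F)(F)F>>COC(=O)C[c:5]1[n:2][s:4][c:6](C(F)(F)F)[c:3]1C(=O)OC`, which bonds are new on the right, which are gone, and what sits at the atoms that react?

Tutor: Two bonds have to be made, C5-C3 and S4-C6, and what has to go is the triple bond in both C5-N2 and C3-C6, whose atoms stay joined as members of the new ring. As drawn, from left to right, this step is a 1,3-dipolar cycloaddition of a nitrile sulfide to an alkyne.

Start with the left side. The nitrile sulfide `COC(=O)C[C:5]#[N+:2][S-:4]` is a chain of three atoms, C5, N2 and S4, with C5 joined to N2 by the triple bond. N2 carries the formal positive charge and S4 the formal negative charge. The two ends of that chain, C5 and S4, are the atoms that take on new partners, and N2 stands in the middle. C5 bears a methylene group, and this methylene carries a methyl ester. The alkyne `COC(=O)[C:3]#[C:6]C(F)(F)F` has its triple bond between C3 and C6, with a methyl ester on C3 and a trifluoromethyl group on C6.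

The right side is one molecule, the isothiazole `COC(=O)C[c:5]1[n:2][s:4][c:6](C(F)(F)F)[c:3]1C(=O)OC`. Its five-membered ring runs C5, N2, S4, C6, C3 and closes back to C5. The new bond C5-C3 joins the carbon with the methylene group to the carbon with the ester. The new bond S4-C6 joins the sulfur to the carbon with the trifluoromethyl group. The formal charges on N2 and S4 are gone from the drawing. N2 and S4 carry no substituent in the ring.

One set of geometries, optimised at B3LYP-D3(BJ)/def2-SVP, serves both levels; by reaction energy is meant the difference between the separate, relaxed molecules of the two sides; all energies are electronic energies in the gas phase. This step's reaction energy is -93.4 kcal/mol at B3LYP-D3(BJ)/def2-SVP and -99.2 kcal/mol at ωB97M-V/def2-TZVP: a shift of -5.8 kcal/mol. Among the 396 steps counted for this class, the shift has a median of -6.5 kcal/mol, eight of ten from -8.3 kcal/mol to -4.7 kcal/mol; among those counted, this step lies inside that span. For a further step in this class, the class's rule gives that step's reaction energy at ωB97M-V/def2-TZVP as the one at B3LYP-D3(BJ)/def2-SVP less 6.5 kcal/mol, give or take 1.8 kcal/mol, as far as that span reaches from the median; it is the shift's spread that the margin measures: how near either level comes to the true value is another matter. Worked on this step, -93.4 kcal/mol less 6.5 kcal/mol makes -99.9 kcal/mol; the calculation at ωB97M-V/def2-TZVP has -99.2 kcal/mol; the difference, 0.7 kcal/mol, is inside the margin.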